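Reacting atoms first, as drawn in `C[C:4]#[N+:3][CH2-:1].NC(=O)[CH:2]=[CH2:8]>>C[C:4]1=[N:3][CH2:1][C@@H:2](C(N)=O)[CH2:8]1`: C4 carries a methyl group, C1 and C8 are both methylene ends, and C2 carries one hydrogen and the amide group. The step drawn here, read from left to right, is a 1,3-dipolar cycloaddition of a nitrile ylide to an alkene. Left side, molecule one: the nitrile ylide, an open chain running from the methyl carbon through C4 and N3 to C1, with a triple bond between C4 and N3, a formal plus on N3 and a formal minus on C1. Left side, molecule two: the alkene, with its double bond between C8 and C2. Two new carbon-carbon bonds appear on the right: C4-C8 forms and C1-C2 forms. The C8-C2 bond drops to a single bond. Right side: one molecule with no formal charges, a five-membered ring of C4, N3, C1, C2 and C8, with a double bond between C4 and N3. C2 is drawn as a stereocentre, one configuration only. The comparison is of electronic energies in the gas phase; the geometries come from B3LYP-D3(BJ)/def2-SVP and stay the same at both levels; each reaction energy is taken between the separate, relaxed molecules of the two sides. From B3LYP/def2-SVP to B3LYP-D3(BJ)/def2-SVP this step's reaction energy goes from -65.9 kcal/mol to -72.2 kcal/mol, a shift of -6.3 kcal/mol. Over 262 counted steps of this class, the median shift is -7.4 kcal/mol, with eight of ten between -9.0 kcal/mol and -6.1 kcal/mol; this step, one of those counted, lies inside that span. Given a further step of the class, the class's rule gives its reaction energy at B3LYP-D3(BJ)/def2-SVP as the one at B3LYP/def2-SVP less 7.4 kcal/mol, allowing 1.6 kcal/mol, that span's farthest reach from its median; the margin tells how well the one level can stand in for the other in this class, not how accurate either is. Applied to this step, the rule turns -65.9 kcal/mol into -73.3 kcal/mol (less 7.4 kcal/mol), against -72.2 kcal/mol at B3LYP-D3(BJ)/def2-SVP; the difference, 1.1 kcal/mol, is inside the margin.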